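The frontier orbitals of the two reactants open the analysis of the step `O=c1o[cH:7][cH:2][cH:5][cH:1]1.C[C:6](c1ccccc1)=[CH2:9]>>C[C@@:6]1(c2ccccc2)[C@H:1]2C(=O)O[C@H:7]([CH:2]=[CH:5]2)[CH2:9]1`. As drawn, from left to right, this step is a Diels-Alder reaction of a 2-pyrone with an alkene. Partner A is `O=c1[cH:1][cH:5][cH:2][cH:7]o1`, which bears C1, C2, C5 and C7, and partner B is `[CH2:9]=[C:6](C)c1ccccc1`, which bears C6 and C9. The calculation places the HOMO of partner A at -6.7 eV at B3LYP-D3(BJ)/def2-SVP and the LUMO of partner A at -1.9 eV at B3LYP-D3(BJ)/def2-SVP. For the other reactant it has the HOMO of partner B at -6.2 eV at B3LYP-D3(BJ)/def2-SVP and the LUMO of partner B at -0.9 eV at B3LYP-D3(BJ)/def2-SVP. Which filled orbital meets which empty one across the narrower gap? Here the gap from the HOMO of partner A to the LUMO of partner B at B3LYP-D3(BJ)/def2-SVP, 5.8 eV, is larger than the gap from the HOMO of partner B to the LUMO of partner A at B3LYP-D3(BJ)/def2-SVP, 4.3 eV.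

The drawn structures show what has to change. Partner A is a six-membered ring that holds a carbonyl group and a ring oxygen. C1 stands next to the carbonyl carbon, and C7 carries the ring oxygen. On partner B, C6 bears the methyl and phenyl groups, while C9 is a methylene end. Two bonds form, C1-C6 and C7-C9. C5-C2 rises to a double bond. C1-C5, C2-C7 and C6-C9 each drop to a single bond. Two questions are open: do the new bonds grow in step, and does charge pass between the partners on the way?

The charges are IAO charges and the bond orders are of Wiberg's kind, in the IAO basis, at B3LYP-D3(BJ)/def2-SVP. The optimised saddle point, with a single imaginary frequency of 516i cm-1, has 2.73 Å for C1-C6 and 1.93 Å for C7-C9 at the transition state. In terms of bonding, it shows C1-C6 with a bond order of 0.19 and C7-C9 with a bond order of 0.54. How far has each bond come? C1-C6 has covered 21% of the way to its product bond order, and C7-C9 has covered 55% of the way to its product bond order. The path has a single stage, and along the path C1-C6 lags behind C7-C9. On average the two forming bonds stand at 38% of their change in bond order at the transition state, and the transition state is early. The motion across the saddle point carries the same imprint: of the stretching of the two forming bonds in the imaginary mode, C7-C9 makes up 89%.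

Which way does the charge run? Partner B has given up 0.11 e of charge at the transition state, and partner A has taken up 0.11 e of charge at the transition state.

The energies come next. Unless the sentence names something else, read every energy as electronic energy at PBE0-D3(BJ)/def2-TZVP on geometries from B3LYP-D3(BJ)/def2-SVP in the gas phase and every barrier as measured from the separated molecules. What does it cost to bend each partner into shape? In the calculation, the electronic distortion energy of partner B at B3LYP-D3(BJ)/def2-SVP in the gas phase, 12.3 kcal/mol, is smaller than that of partner A, 21.9 kcal/mol. Against this cost stands an electronic interaction energy of -20.8 kcal/mol between the two distorted partners at the transition state at B3LYP-D3(BJ)/def2-SVP in the gas phase. How high is the barrier? The computed climb comes out as a 14.1 kcal/mol barrier above the separated molecules, in electronic energy at PBE0-D3(BJ)/def2-TZVP//B3LYP-D3(BJ)/def2-SVP in the gas phase. Where does the step end? Its end point is a -26.3 kcal/mol reaction energy between the separate, relaxed molecules of the two sides, in electronic energy at PBE0-D3(BJ)/def2-TZVP//B3LYP-D3(BJ)/def2-SVP in the gas phase.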